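Bonds to make, from `N#Cc1ccc([N:4]=[N+:3]=[N-:2])cc1.C[C:8](C(=O)C(F)(F)F)=[CH2:5]>>C[C@:8]1(C(=O)C(F)(F)F)[N:2]=[N:3][N:4](c2ccc(C#N)cc2)[CH2:5]1`: N4-C5 and N2-C8. No bond is drawn as breaking, but C5-C8 drops to a single bond and N4-N3 drops to a single bond. N4 is the azide nitrogen that carries the aryl ring with its cyano group, and N2 is the terminal azide nitrogen. C5 is the methylene end of the alkene. C8 is its other end, and it carries the methyl group and the carbonyl group with the trifluoromethyl group on it. In the drawn product N2, N3, N4, C5 and C8 make up a ring of five atoms.

The step drawn here, read from left to right, is a 1,3-dipolar cycloaddition of an azide to an alkene.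

The saddle point and the minima on both sides were optimised at B3LYP-D3(BJ)/def2-SVP in gas phase, and every other level here is a single point on those geometries. At the saddle point the reacting atoms form a ring of five atoms, and the shape is s-trans: the carbonyl group on C8 has its oxygen on the side of its bond to C8 away from the double bond C5-C8.

What's open? How high is the barrier at the geometry's own level? How far does that number differ at each other level, and in which direction? And what does each level give for the reaction energy? I'll keep one order throughout: the other functionals on the geometry's basis set, then the two levels on the other basis set.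

Convention for everything below: unless the sentence names something else, read every energy as electronic energy at B3LYP-D3(BJ)/def2-SVP in the gas phase and every barrier as measured from the separated molecules.

Shifts come first, starting on the geometry's basis set: with B3LYP-D3(BJ)/def2-SVP as the reference, PBE0-D3(BJ)/def2-SVP//B3LYP-D3(BJ)/def2-SVP moves the barrier, counted from the separated molecules, by no more than 0.2 kcal/mol, in electronic energy in the gas phase: the two values count as about the same. Next functional on that basis set: with B3LYP-D3(BJ)/def2-SVP as the reference, ωB97X-D/def2-SVP//B3LYP-D3(BJ)/def2-SVP gives a barrier, counted from the separated molecules, that is 4.0 kcal/mol higher, in electronic energy in the gas phase. Now the other basis set, with the functional of the previous note: with B3LYP-D3(BJ)/def2-SVP as the reference, ωB97X-D/def2-TZVP//B3LYP-D3(BJ)/def2-SVP gives a barrier, counted from the separated molecules, that is 9.0 kcal/mol higher, in electronic energy in the gas phase. Final shift, on that same basis set with a different functional: with B3LYP-D3(BJ)/def2-SVP as the reference, M06-2X/def2-TZVP//B3LYP-D3(BJ)/def2-SVP gives a barrier, counted from the separated molecules, that is 8.8 kcal/mol higher, in electronic energy in the gas phase.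

Now the barriers themselves. The geometry's own level gives the step a barrier of 10.4 kcal/mol in electronic energy above the separated molecules at B3LYP-D3(BJ)/def2-SVP in the gas phase. The first single point gives a barrier of 10.2 kcal/mol in electronic energy above the separated molecules at PBE0-D3(BJ)/def2-SVP//B3LYP-D3(BJ)/def2-SVP in the gas phase. The second comes out as a barrier of 14.4 kcal/mol in electronic energy above the separated molecules at ωB97X-D/def2-SVP//B3LYP-D3(BJ)/def2-SVP in the gas phase. For the third, the calculation has a barrier of 19.4 kcal/mol in electronic energy above the separated molecules at ωB97X-D/def2-TZVP//B3LYP-D3(BJ)/def2-SVP in the gas phase. The fourth single point gives a barrier of 19.2 kcal/mol in electronic energy above the separated molecules at M06-2X/def2-TZVP//B3LYP-D3(BJ)/def2-SVP in the gas phase.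

Now the two ends of the path, product against reactants, in the same order of levels. The geometry's own level gives a reaction energy of -24.3 kcal/mol in electronic energy between the separate, relaxed molecules of the two sides at B3LYP-D3(BJ)/def2-SVP in the gas phase. The first single point has a reaction energy of -32.2 kcal/mol in electronic energy between the separate, relaxed molecules of the two sides at PBE0-D3(BJ)/def2-SVP//B3LYP-D3(BJ)/def2-SVP in the gas phase. The second stands at a reaction energy of -31.5 kcal/mol in electronic energy between the separate, relaxed molecules of the two sides at ωB97X-D/def2-SVP//B3LYP-D3(BJ)/def2-SVP in the gas phase. The third comes out as a reaction energy of -24.1 kcal/mol in electronic energy between the separate, relaxed molecules of the two sides at ωB97X-D/def2-TZVP//B3LYP-D3(BJ)/def2-SVP in the gas phase. The fourth gives a reaction energy of -22.8 kcal/mol in electronic energy between the separate, relaxed molecules of the two sides at M06-2X/def2-TZVP//B3LYP-D3(BJ)/def2-SVP in the gas phase.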